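`O=[S:6]1(=O)[CH2:3][CH:1]=[CH:8][C:2](c2ccc(F)cc2)=[CH:7][CH2:4]1`

The sulfonyl sulfur S6 sits in a seven-membered ring and carries two oxo oxygens, and its two ring neighbours, C3 and C4, are methylene carbons with two hydrogens each. C3 is attached to the alkene carbon C1, and C4 is attached to the alkene carbon C7. The reaction as drawn is `O=[S:6]1(=O)[CH2:3][CH:1]=[CH:8][C:2](c2ccc(F)cc2)=[CH:7][CH2:4]1>>O=[S:6]=O.Fc1ccc(/[C:2](=[CH:8]/[CH:1]=[CH2:3])[CH:7]=[CH2:4])cc1`. As drawn, from left to right, this step is a cheletropic loss of sulfur dioxide from a 2,7-dihydrothiepine 1,1-dioxide to a hexa-1,3,5-triene whose middle double bond is cis along the chain. The reactant `O=[S:6]1(=O)[CH2:3][CH:1]=[CH:8][C:2](c2ccc(F)cc2)=[CH:7][CH2:4]1` has six ring carbons, which run from S6 through C3, C1, C8, C2, C7 and C4 back to S6. Its two carbon-carbon double bonds are C1-C8 and C2-C7, and the single bond C8-C2 links them. C1, C8 and C7 bear one hydrogen each. C2 bears the one substituent on the ring carbons, a para-fluorophenyl group, whose fluorine stands opposite the point of attachment on the benzene ring. Two bonds break: C3-S6 and C4-S6. S6 departs with its two oxygens as `O=S=O`, a molecule in which sulfur has no bond to carbon. The six carbons form the open chain `[CH2:3]=[CH:1]/[CH:8]=[C:2](\[CH:7]=[CH2:4])c1ccc(F)cc1`. In the same step, C3-C1, C8-C2 and C7-C4 each rise to a double bond, while C1-C8 and C2-C7 each drop to a single bond. C3 and C4 become the two methylene ends of this chain, each bearing two hydrogens and a double bond. Both barriers count from the reactant at its lowest located minimum, at B3LYP-D3(BJ)/def2-SVP, with geometries and harmonic frequencies of that level, as an ideal gas at 298.15 K and 1 atm; in this class one molecule passes through the saddle point. A Gibbs free energy of activation adds to the electronic barrier the changes in zero-point energy, thermal enthalpy and, times minus the temperature, entropy. This step's barrier is 23.4 kcal/mol in electronic energy and 19.2 kcal/mol in free energy: a correction of -4.2 kcal/mol. Taken alone the entropy term amounts to -2.0 kcal/mol; with one molecule, translation is kept and rotation nearly so, and what changes is vibration. 109 steps counted for the class: a median correction of -4.0 kcal/mol, four in five between -4.7 kcal/mol and -3.1 kcal/mol; this step's correction lies inside that range. To estimate a further step of this class, take 4.0 kcal/mol off its electronic barrier and expect to be within 0.9 kcal/mol, as for at least four in five counted steps. 23.4 kcal/mol less 4.0 kcal/mol leaves 19.4 kcal/mol; computed: 19.2 kcal/mol; the gap, 0.2 kcal/mol, lies inside the margin. This step's electronic barrier is better taken from ωB97M-V/def2-TZVP, which on the same geometries gives 40.2 kcal/mol.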